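Two bonds have to break in `O=[c:1]1[o:9][c:6](-c2ccccc2F)[n:8][n:5]1C1CC1>>O=[C:1]=[O:9].Fc1ccccc1[C:6]#[N+:8][N-:5]C1CC1`: C6-O9 and N5-C1. The five-membered ring of the reactant holds C1, O9, C6, N8 and N5. C1 carries the exocyclic oxygen, C6 carries the fluorinated phenyl group, and N5 carries the cyclopropyl group. As drawn, from left to right, this step is a loss of carbon dioxide from a 1,3,4-oxadiazol-2(3H)-one to a nitrile imine. Cutting C6-O9 and N5-C1 frees C1 with both of its oxygens as carbon dioxide, `O=[C:1]=[O:9]`. In this small molecule, C1-O9 rises to a double bond. The other fragment, `Fc1ccccc1[C:6]#[N+:8][N-:5]C1CC1`, retains the chain of C6, N8 and N5. Here C6-N8 is drawn as a triple bond, with a positive formal charge on N8 and a negative formal charge on N5.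

The saddle point of this step and the minima on both sides were optimised at B3LYP-D3(BJ)/def2-SVP in gas phase, and every further level is a single point on those geometries. How much energy does the saddle point cost, what separates the two ends of the path, and how far do these numbers differ from one level to the next? For the energies that follow, unless something else is named, barriers are counted from the minimum at the reactant end of the path and given in electronic energy, in the gas phase, at B3LYP-D3(BJ)/def2-SVP. The level of the optimisation itself gives a barrier of 53.5 kcal/mol in electronic energy above the minimum at the reactant end of the path at B3LYP-D3(BJ)/def2-SVP in the gas phase. Beside that barrier stands a reaction energy that comes to 39.6 kcal/mol in electronic energy between the minima at the two ends of the path at B3LYP-D3(BJ)/def2-SVP in the gas phase.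

The first single point returns a barrier of 58.0 kcal/mol in electronic energy above the minimum at the reactant end of the path at M06-2X/6-311+G(d,p)//B3LYP-D3(BJ)/def2-SVP in the gas phase. For the two ends of the path, it returns a reaction energy that comes to 43.6 kcal/mol in electronic energy between the minima at the two ends of the path at M06-2X/6-311+G(d,p)//B3LYP-D3(BJ)/def2-SVP in the gas phase. Set against the level of the optimisation, from B3LYP-D3(BJ)/def2-SVP to M06-2X/6-311+G(d,p)//B3LYP-D3(BJ)/def2-SVP the barrier, counted from the minimum at the reactant end of the path, rises by 4.5 kcal/mol; both barriers are in electronic energy in the gas phase.

The second single point keeps the functional name and brings another basis set. This single point yields a barrier of 58.7 kcal/mol in electronic energy above the minimum at the reactant end of the path at M06-2X/def2-TZVP//B3LYP-D3(BJ)/def2-SVP in the gas phase. The two ends of the path are then separated by a reaction energy that comes to 44.3 kcal/mol in electronic energy between the minima at the two ends of the path at M06-2X/def2-TZVP//B3LYP-D3(BJ)/def2-SVP in the gas phase. Again measured against the level of the optimisation, from B3LYP-D3(BJ)/def2-SVP to M06-2X/def2-TZVP//B3LYP-D3(BJ)/def2-SVP the barrier, counted from the minimum at the reactant end of the path, rises by 5.2 kcal/mol; both barriers are in electronic energy in the gas phase.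

The third single point brings another functional on the same basis set. The saddle point now stands at a barrier of 58.4 kcal/mol in electronic energy above the minimum at the reactant end of the path at ωB97X-D/def2-TZVP//B3LYP-D3(BJ)/def2-SVP in the gas phase. The two ends of the path show a reaction energy that comes to 42.7 kcal/mol in electronic energy between the minima at the two ends of the path at ωB97X-D/def2-TZVP//B3LYP-D3(BJ)/def2-SVP in the gas phase. The last comparison with the level of the optimisation runs as follows: from B3LYP-D3(BJ)/def2-SVP to ωB97X-D/def2-TZVP//B3LYP-D3(BJ)/def2-SVP the barrier, counted from the minimum at the reactant end of the path, rises by 4.9 kcal/mol; both barriers are in electronic energy in the gas phase.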